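Let us put the step on the board: `CC(=O)OC[C:7]([N-:3][N+:1]#[C:6]C)=[O:8]>>CC(=O)OC[c:7]1[n:3][n:1][c:6](C)[o:8]1`. On the left, C6 carries a methyl group and is triple-bonded to N1, which bears a formal positive charge. N1 is joined to N3, which bears a formal negative charge, and N3 is joined to C7. C7 holds O8 as a carbonyl oxygen, and its remaining substituent is a methylene group that leads through an oxygen to an acetyl group. That ester group is drawn alike on both sides of the arrow.

The step drawn here, read from left to right, is a ring closure of an N-acyl nitrile imine to a 1,3,4-oxadiazole.

One new bond is drawn, C6-O8, and nothing is drawn as breaking. The ring on the right has five atoms. Written with localised bonds, N3-C7 rises to a double bond and C7-O8 drops to a single bond, while C6-N1 is no longer triple. So the questions on the board are these. How far apart are C6 and O8 at the top of the path? How far has each of these bonds moved by then? How high is that top, and where does the step end?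

We start with the distance: the optimised structure shows C6-O8 measuring 2.31 Å at the transition state, against C6-O8 measuring 1.37 Å at the product end of the path. The charges are IAO charges and the bond orders are of Wiberg's kind, in the IAO basis, at B3LYP-D3(BJ)/def2-SVP. The new bond stands at a bond order of 0.22 for C6-O8 at the transition state, and C6-O8 has covered 16% of the way to its product bond order. The remaining bonds in question show a bond order of 1.25 for N3-C7, a bond order of 2.28 for C6-N1 and a bond order of 1.62 for C7-O8. This is an early transition state, and along the path the bonds change in one stage.

What charge does each end of the new bond carry on the way up? The carbon end shows a charge of 0.11 e on C6 at the reactant end of the path, then a charge of 0.20 e on C6 at the transition state. The oxygen end shows a charge of -0.48 e on O8 at the reactant end of the path, then a charge of -0.47 e on O8 at the transition state.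

Now we turn to the energies. The level is ωB97M-V/def2-TZVP//B3LYP-D3(BJ)/def2-SVP in the gas phase and the energies are given in free energy (harmonic, 1 M), unless something else is named; a barrier is counted from the reactant at its lowest located minimum. For this ring closure the calculation gives a barrier of 6.2 kcal/mol in free energy (harmonic, 1 M) above the reactant at its lowest located minimum at ωB97M-V/def2-TZVP//B3LYP-D3(BJ)/def2-SVP in the gas phase. And where does the step end? Reactant and product are separated by a reaction energy of -34.8 kcal/mol in free energy (harmonic, 1 M) between the separate, relaxed molecules of the two sides at ωB97M-V/def2-TZVP//B3LYP-D3(BJ)/def2-SVP in the gas phase.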